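`C=C/[CH:9]=[CH:1]\[CH:3]=[CH:4]/[CH2:2]Cc1ccccc1>>C=C[CH2:9]/[CH:1]=[CH:3]\[CH:4]=[CH:2]\Cc1ccccc1`

`C=C/[CH:9]=[CH:1]\[CH:3]=[CH:4]/[CH2:2]c1ccc(F)cc1>>C=C[CH2:9]/[CH:1]=[CH:3]\[CH:4]=[CH:2]\c1ccc(F)cc1`

The two reactions drawn here belong to one class: read from left to right, each is a [1,5]-sigmatropic hydrogen shift.

The single change between the two structures is the group on C2: a benzyl group in the benzyl member, a 4-fluorophenyl group in the 4-fluorophenyl member. The rest of the chain is drawn alike. Each reactant is an open-chain triene. A terminal vinyl group sits on C9, and double bonds join C9 to C1 and C3 to C4. C2 is the saturated end of the chain, carrying H2, one further hydrogen and the varied group.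

Position of the group: directly on C2, a reacting atom, the carbon that gives up H2. In the benzyl member, a methylene link stands between C2 and the phenyl ring. In the 4-fluorophenyl member, the ring is bonded straight to C2, with fluorine on the ring carbon opposite that attachment.

The bond changes are the same for both members. H2-C2 breaks. H2-C9 forms. C4-C3 drops to a single bond. C1-C9 drops to a single bond. C2-C4 rises to a double bond. C3-C1 rises to a double bond.

Each product is again a triene: C9 is now saturated, carrying the former H2, one further hydrogen and the vinyl group, and the conjugated diene C1 to C2 ends in the varied group.

The two barriers have one kind of zero: the reactant at its lowest located minimum; one set of geometries, from B3LYP-D3(BJ)/def2-SVP, serves both kinds of energy, and the harmonic frequencies come from there too; two barriers that lie 1.0 kcal/mol or less apart count as too close to call; the numbers compared are barriers at B3LYP-D3(BJ)/def2-SVP in the gas phase; 298.15 K and 1 atm, ideal gas, are the conditions of the free energies. In electronic energy one finds a barrier of 41.3 kcal/mol for the benzyl member and of 35.9 kcal/mol for the 4-fluorophenyl member, a gap of 5.4 kcal/mol with the 4-fluorophenyl member as the lower. The barriers in free energy are 37.2 kcal/mol for the benzyl member and 34.6 kcal/mol for the 4-fluorophenyl member; the gap is 2.6 kcal/mol, and the lower barrier is the 4-fluorophenyl member's. The benzyl member's barrier moves by -4.1 kcal/mol from electronic energy to free energy, the 4-fluorophenyl member's by -1.3 kcal/mol; the gap, the 4-fluorophenyl member's barrier less the benzyl member's, goes from -5.4 kcal/mol to -2.6 kcal/mol: a move of 2.8 kcal/mol. For the 146 pairs counted in this class, which 105 reactions make up, by size, the median move is 1.7 kcal/mol for a barrier and 0.3 kcal/mol for a gap, and eight gaps of ten move by 0.8 kcal/mol or less; among the 58 pairs with a called gap in electronic energy the order is the same in free energy for 53, the other way round for none and too close to call for 5; the count holds this pair too. If a further pair of this class is in question, take the gap in electronic energy as the estimate of the gap in free energy, usually to within 0.8 kcal/mol; the barriers themselves move at least twice as far: 1.7 kcal/mol in the median against 0.3 kcal/mol; what is counted is how the change of the kind of energy carries through a pair, not the error of the harmonic treatment. Worked on this pair: a move of 2.8 kcal/mol, beyond the 0.8 kcal/mol that eight of ten keep; the order of the two holds, with the 4-fluorophenyl member the lower in electronic energy as in free energy.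

How often such an estimate holds was counted on some computed cases of the class; for further cases it may hold less often.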